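Exam question: for the step `C[N:9]=[N+:8]=[N-:4].c1ccc([N:3]=[C:2]=[S:7])cc1>>C[n:9]1[n:8][n:4][s:7]/[c:2]1=[N:3]\c1ccccc1`, which bonds change, what does the transition state look like, how high is the barrier and where does the step end?

N9-C2 and N4-S7 have to form, and C2-S7 and N9-N8 drop to single bonds. As drawn, from left to right, this step is a 1,3-dipolar cycloaddition of an organic azide to an isothiocyanate. This way round at the carbon-sulfur double bond is one of several ways in which these two partners could add: at either double bond of the isothiocyanate group, and either way round at each; calculation alone does not settle which way such partners take in an experiment. Partner A is `C[N:9]=[N+:8]=[N-:4]`, which bears N4, N8 and N9, and partner B is `[S:7]=[C:2]=[N:3]c1ccccc1`, which bears C2, N3 and S7.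

Now the surroundings of the reacting atoms. In partner A, N9 bears the methyl group and is bonded to N8, and N8 is bonded to the terminal N4. In partner B, C2 sits between N3 and S7, and N3 bears the phenyl ring. The product holds a five-membered ring. N3 stays outside that ring, doubly bonded to C2. Three questions are open: how far do the new bonds get at the saddle point, which partner gives electrons, and what does each partner pay to take its shape?

The geometry comes first. The saddle point shows lengths of 1.90 Å for N9-C2 and 2.74 Å for N4-S7 at the transition state. The product has N9-C2 at 1.40 Å at the product end of the path and N4-S7 at 1.76 Å. The path runs in one stage, and the transition state is early.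

How far has each new bond come? The bond orders are of Wiberg's kind, in the IAO basis and the charges are IAO charges, at B3LYP-D3(BJ)/def2-SVP. The bond order of N9-C2 at the transition state, 0.43, is larger than that of N4-S7, 0.20. In terms of progress, N9-C2 has made 39% of its change in bond order at the transition state, and N4-S7 has made 20% of its change in bond order. The pair comes out with a synchronicity of 0.68 at the transition state.

What remains of the old bonds? The azide chain has N9-N8 with a bond order of 1.44 at the transition state and N8-N4 with a bond order of 2.24. The isothiocyanate group has C2-S7 with a bond order of 1.58 and C2-N3 with a bond order of 1.81.

Which partner gives electrons? Partner A has given up 0.23 e of charge at the transition state, and partner B has taken up 0.23 e of charge at the transition state. At the nitrogen that bonds to carbon, the charge runs from -0.30 e on N9 at the reactant end of the path to -0.13 e on N9 at the transition state.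

How high is the barrier? Barriers are counted from the complex of the two partners; unless something else is named they are given in electronic energy with zero-point energy, in the gas phase, at ωB97M-V/def2-TZVP//B3LYP-D3(BJ)/def2-SVP. The calculation gives a barrier of 24.1 kcal/mol in electronic energy with zero-point energy above the complex of the two partners at ωB97M-V/def2-TZVP//B3LYP-D3(BJ)/def2-SVP in the gas phase.

What does it cost to bend each partner into shape? The electronic distortion energy of partner B at B3LYP-D3(BJ)/def2-SVP in the gas phase, 19.2 kcal/mol, is larger than that of partner A, 10.4 kcal/mol. The 10.4 kcal/mol of electronic energy to distort partner A, the 19.2 kcal/mol of electronic energy to distort partner B and the electronic interaction energy of -14.4 kcal/mol between them add up to the barrier of 15.2 kcal/mol in electronic energy above the separated molecules at B3LYP-D3(BJ)/def2-SVP in the gas phase.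

Where does the step end? The path closes with a reaction energy in electronic energy with zero-point energy between the minima at the two ends of the path at ωB97M-V/def2-TZVP//B3LYP-D3(BJ)/def2-SVP in the gas phase that comes to -15.5 kcal/mol.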